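`[H]/N=[C:9]1/CC(=O)[CH:8]([O:6]C)[O:7]1`

A: Take the ring of atoms in which the bonds change: C9, O6, C8 and O7. At the saddle point these reacting atoms form a ring of four atoms.

B: Start from the drawn reactant. What is bonded to what?

A: The reactant is `[H]/N=[C:9]1/CC(=O)[CH:8]([O:6]C)[O:7]1`. C8 carries the methoxy oxygen O6 and is also bonded to the ring oxygen O7. O7 is bonded to C9, the carbon of the imine group.

B: And the product?

A: It is `[H]/N=[C:9](/CC(=O)[CH:8]=[O:7])[O:6]C`, an open chain. The methoxy group now stands on C9, and C8 has become an aldehyde carbon.

B: Then name the bonds.

A: C9-O6 forms. C9-O7 breaks and C8-O6 breaks. C8-O7 rises to a double bond. The methoxy group passes from C8 to C9 while the drawn ring opens.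

B: That is one step with one saddle point. How high is it, and how does the number depend on the level at which the energy is taken?

A: The convention comes in here: the level is B3LYP-D3(BJ)/def2-SVP in the gas phase and the energies are given in electronic energy, unless something else is named; a barrier is counted from the minimum at the reactant end of the path. The saddle point and the minima on both sides were optimised there, and the other levels are single points on those geometries.

B: Give me the shifts, one level after the other. What does the Minnesota level do to the barrier?

A: For this saddle point, in electronic energy in the gas phase, the change from B3LYP-D3(BJ)/def2-SVP to M06-2X/def2-TZVP//B3LYP-D3(BJ)/def2-SVP raises the barrier, counted from the minimum at the reactant end of the path, by 6.0 kcal/mol.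

B: And the range-separated level with the same basis set?

A: There, in electronic energy in the gas phase, the change from B3LYP-D3(BJ)/def2-SVP to ωB97M-V/def2-TZVP//B3LYP-D3(BJ)/def2-SVP raises the barrier, counted from the minimum at the reactant end of the path, by 2.9 kcal/mol.

B: Now the barriers themselves, in that order of levels.

A: For the methoxy shift, with the saddle point and the minima on both sides kept as optimised at B3LYP-D3(BJ)/def2-SVP, the barrier in electronic energy above the minimum at the reactant end of the path in the gas phase comes to 57.6 kcal/mol at B3LYP-D3(BJ)/def2-SVP, 63.6 kcal/mol at M06-2X/def2-TZVP and 60.5 kcal/mol at ωB97M-V/def2-TZVP.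

B: Where does the open chain lie against the cyclic reactant? Begin with the level of the geometry.

A: The computed value for the ring opening is a reaction energy of 6.8 kcal/mol in electronic energy between the minima at the two ends of the path at B3LYP-D3(BJ)/def2-SVP in the gas phase.

B: And the two single-point levels?

A: The calculation gives a reaction energy of 9.1 kcal/mol in electronic energy between the minima at the two ends of the path at M06-2X/def2-TZVP//B3LYP-D3(BJ)/def2-SVP in the gas phase. For the remaining level the result is a reaction energy of 8.8 kcal/mol in electronic energy between the minima at the two ends of the path at ωB97M-V/def2-TZVP//B3LYP-D3(BJ)/def2-SVP in the gas phase.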